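At the reactant end of the path stand two separate molecules, and this discussion stays with the single path that joins them to one ring. The step as drawn runs `c1ccc([N+:9](=[CH2:4])[O-:5])cc1.C/[CH:7]=[CH:3]\C(F)(F)F>>C[C@@H:7]1[O:5][N:9](c2ccccc2)[CH2:4][C@@H:3]1C(F)(F)F`. As drawn, from left to right, this step is a 1,3-dipolar cycloaddition of a nitrone to an alkene.

The structures settle a good deal. On the left, N9 carries the phenyl ring and a formal positive charge; it is bonded to O5, which bears a formal negative charge, and it is joined by a double bond to the methylene carbon C4. In the second molecule, C3 and C7 are joined by a double bond, C7 carries a methyl group and C3 a trifluoromethyl group. Two bonds form: C4-C3 and O5-C7. The methylene end of the nitrone thus goes to the carbon with the trifluoromethyl group, and the oxygen goes to the carbon with the methyl group. C4-N9 drops to a single bond, and C3-C7 drops to a single bond. N9-O5 stands as a single bond on both sides of the drawing. In the product the ring runs C7, O5, N9, C4, C3 and back to C7, five atoms in all, and the two formal charges are gone. In the calculation the transition state is exo, with the methyl group as the reference group.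

Energies and bond orders now enter the discussion. Unless something else is named, an energy here is an electronic energy at B3LYP-D3(BJ)/def2-SVP in the gas phase and a barrier is counted from the complex of the two partners. The bond orders are of Wiberg's kind, in the IAO basis and the charges are IAO charges.

Where on the path does the transition state lie? 45% of the stretch of the path in which the bonds change lies before the transition state. At this place the atoms to look at are the two pairs that are being joined, C4 with C3 and O5 with C7. 45% of the way along the stretch of the path in which the bonds change, the electronic energy at B3LYP-D3(BJ)/def2-SVP in the gas phase lies 7.7 kcal/mol above the complex of the two partners; C4-C3 measures 2.26 Å (bond order 0.33), O5-C7 measures 2.14 Å (0.31).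

How high is the barrier? The calculation finds a barrier that comes to 7.7 kcal/mol in electronic energy above the complex of the two partners at B3LYP-D3(BJ)/def2-SVP in the gas phase. Beside it stands a barrier that comes to 11.1 kcal/mol in electronic energy above the complex of the two partners at ωB97M-V/def2-TZVP//B3LYP-D3(BJ)/def2-SVP in the gas phase.

How far have the two forming bonds come at the transition state? At the transition state the two forming bonds stand, on average, at 32% of their change in bond order; under 40% counts as early and over 60% as late, so it is early; the per cent of the stretch measures something else, the place on the way. Along the path the bonds change in one stage.

Then C4-C3 and O5-C7 come up once more. 98% of the way along the stretch of the path in which the bonds change, the electronic energy at B3LYP-D3(BJ)/def2-SVP in the gas phase lies 23.5 kcal/mol below the complex of the two partners; C4-C3 measures 1.62 Å (bond order 0.93), O5-C7 measures 1.57 Å (0.85). From the point at 98% of that stretch the energy has 7.7 kcal/mol yet to fall to the minimum at the product end of the path. The computed step has a reaction energy that comes to -31.2 kcal/mol in electronic energy between the minima at the two ends of the path at B3LYP-D3(BJ)/def2-SVP in the gas phase.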